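`C[C:9](C)([S@@+:7](c1cccc(F)c1)[CH2-:1])[CH3:4]>>Fc1cccc([S:7][CH3:1])c1.C[C:9](C)=[CH2:4]`

`C[C:9](C)([S@@+:7](c1ccc(C#N)cc1)[CH2-:1])[CH3:4]>>N#Cc1ccc([S:7][CH3:1])cc1.C[C:9](C)=[CH2:4]`

One class holds both reactions shown: taken from left to right as drawn, either one is an alpha',beta elimination of a free sulfonium ylide over five centres, the ylide carbon taking the beta hydrogen, giving an alkene and a sulfide.

One thing separates the two structures: the aryl group on S7, which is 3-fluorophenyl in the 3-fluorophenyl member and 4-cyanophenyl in the 4-cyanophenyl member. Everything else here goes for both members. The left-hand side is one molecule, a sulfonium ylide. S7 carries the formal positive charge and holds three carbons: a ring carbon of the aryl group, C1 with the formal negative charge, and C9. C9 bears two methyl groups and C4, and H4 is one of the hydrogens on C4. The right-hand side is two neutral molecules: an aryl methyl sulfide, whose methyl carbon is C1 with the former H4 on it, and an alkene in which C9 keeps its two methyl groups. H4-C1 forms. H4-C4 breaks, and C9-S7 breaks. C4-C9 rises to a double bond. The fluorine stands meta to the ring carbon bound to S7, the cyano group para to it, each out on the ring, away from the atoms whose bonds change. The aryl group itself is bound directly to S7 on each side, in the ylide on the left and in the sulfide on the right.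

Only the medium changes; the reaction energies stay electronic and at B3LYP-D3(BJ)/def2-SVP; the same structures, those optimised in the gas phase, are used in both media; right-hand side less left-hand side, taken between the separate, relaxed molecules of the two sides: that is either member's reaction energy; which member has the lower, that is the more negative, reaction energy is said only for differences above 1.0 kcal/mol. In the gas phase the reaction energy of the 3-fluorophenyl member is -33.5 kcal/mol and that of the 4-cyanophenyl member -34.2 kcal/mol: a difference of 0.7 kcal/mol, too close to call. In a conductor-like polarizable continuum model of acetonitrile the 3-fluorophenyl member shows a reaction energy of -33.9 kcal/mol, the 4-cyanophenyl member one of -35.0 kcal/mol, so that the 4-cyanophenyl member lies 1.1 kcal/mol lower. The 4-cyanophenyl member's reaction energy less the 3-fluorophenyl member's equals the energy of an exchange on paper, in which the 4-cyanophenyl member's reaction runs forwards and the 3-fluorophenyl member's backwards. On going from the gas phase to the conductor-like model of acetonitrile the reaction energy of the 3-fluorophenyl member shifts by -0.4 kcal/mol, the one of the 4-cyanophenyl member by -0.8 kcal/mol; with its sign, the difference is -0.7 kcal/mol before and -1.1 kcal/mol after the change, 0.4 kcal/mol apart. For 45 counted pairs from 38 reactions of the class, one reaction energy shifts by 0.8 kcal/mol and a pair's difference by 0.5 kcal/mol (median sizes); in eight pairs out of ten the difference changes by 1.0 kcal/mol at most; a lower member can be named in the gas phase in 33 pairs: in the conductor-like model of acetonitrile the same member is lower in 32, the other in none, and the call is too close in 1; this pair is one of the pairs counted for the class. Given a further pair from this class, take the difference as it stands in the gas phase and use that value in the conductor-like model of acetonitrile: eight pairs out of ten stay within 1.0 kcal/mol; the ranking is kept in 32 of 33 ranked pairs; single reaction energies are shifted more, but less than twice as much: 0.8 kcal/mol against 0.5 kcal/mol in the median; what is measured is the change of medium, not the error of the continuum model. Held against that rule, this pair's difference changes by 0.4 kcal/mol, within the rule's 1.0 kcal/mol; no ranking can be given in the gas phase; in the conductor-like model of acetonitrile the 4-cyanophenyl member is the lower.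

How often such an estimate holds was counted on some computed cases of the class; for further cases it may hold less often.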